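Look at the drawing the way you look at any planned alkylation: `c1[n:8]cc(OC[C@@H]2CCN2)cc1[N+](=O)[O-].c1(ccc(cc1)F)[CH2:5][Br:6]>>c1c(c[n+:8](cc1[N+]([O-])=O)[CH2:5]c1ccc(F)cc1)OC[C@H]1NCC1.[Br-:6]`. N8 is the ring nitrogen of the substrate. Each ring carbon beside N8 bears a hydrogen, and the nitro group and the ether side chain stand on the two carbons one atom beyond those. That side chain ends in a saturated four-membered ring with its own nitrogen, and the drawing leaves that ring unchanged. On the other partner, C5 is a methylene carbon holding Br6 and a benzene ring with fluorine at the opposite ring position. Across the arrow, N8-C5 forms and C5-Br6 breaks. The products are a ring cation, with the positive charge on N8, and bromide.

The drawing shows a displacement of halide from an alkyl halide by a pyridine-type nitrogen.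

How high is the barrier for this step? In which kind of energy is it quoted, and counted from what? For the numbers, values are gas-phase electronic energy, measured from the separate molecules, save where noted. The source of energies and coordinates is a neural network potential, OrbMol v2.

The bare number comes first: this step carries a barrier of 26.9 kcal/mol above the isolated molecules, in electronic energy. The path was followed from one starting conformer.

Next comes free energy, with the low modes treated after Grimme. In that treatment each vibration's entropy lies between that of a harmonic oscillator and that of a free rotor, and the softer the vibration, the closer it comes to the rotor, while zero-point energy and enthalpy stay harmonic. On this basis the saddle point stands at a barrier of 41.2 kcal/mol above the separate molecules, in free energy (298 K and 1 atm, low modes after Grimme). The barrier from the separated molecules grows by 14.3 kcal/mol once free energy takes the place of electronic energy.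

Now the zero of the count. How far apart do the two possible zeros lie? The same saddle point also carries a barrier of 31.8 kcal/mol above the partners' complex, in electronic energy. From the two partners' complex the electronic barrier is 4.9 kcal/mol higher than from the isolated molecules. On the free-energy side, the saddle point stands at a barrier of 33.4 kcal/mol above the complex of the two partners, in free energy. The potential mimics ωB97M-V/def2-TZVPD.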